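`[CH:9]#[N+:7][NH-:3].CC(=O)OC[C:6]1=[CH:2]CCCC1`

The terminal carbon C9 of the three-atom partner carries one hydrogen, the central N7 carries the formal positive charge, and the terminal N3 carries one hydrogen and the formal negative charge. In the other partner, the double bond C6-C2 lies in a six-membered ring. C6 bears the acetoxymethyl group and one ring methylene, while C2 bears one hydrogen and the other ring methylene. The step as drawn is `[CH:9]#[N+:7][NH-:3].CC(=O)OC[C:6]1=[CH:2]CCCC1>>CC(=O)OC[C@@:6]12CCCC[C@@H:2]1[NH:3][N:7]=[CH:9]2`. The step drawn here, read from left to right, is a 1,3-dipolar cycloaddition of a nitrile imine to an alkene. Two bonds form, C9-C6 and N3-C2, while C6-C2 drops to a single bond and C9-N7 drops from a triple to a double bond. The product carries a five-membered ring fused to the six-membered one, and C6 is now a quaternary carbon.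

From the structures, the approach of C9 at C6 would be impeded by the ring carbon and the acetoxymethyl arm. That should raise the barrier. The forecaster reasoned that the acetoxymethyl group would do little electronically. The forecaster judged the unsubstituted dipole reactive and unencumbered, and it reasoned that this would keep the barrier in check. A trisubstituted alkene should still react more slowly than simple olefins. The forecaster reasoned that turning the two pi systems into two sigma bonds and a ring should be strongly exothermic because the dipole is so unstable. The new quaternary centre and the cis ring fusion should temper this slightly.

The energies that follow carry the setting, unless another is named: electronic energy, ωB97M-V/def2-TZVP//B3LYP-D3(BJ)/def2-SVP, the gas phase, with a barrier measured from the separated molecules. The calculation gives a barrier that comes to 10.1 kcal/mol in electronic energy above the separated molecules at ωB97M-V/def2-TZVP//B3LYP-D3(BJ)/def2-SVP in the gas phase. The blind forecast of 14.0 kcal/mol for the barrier in electronic energy above the separated molecules at ωB97M-V/def2-TZVP//B3LYP-D3(BJ)/def2-SVP in the gas phase was 3.9 kcal/mol too high.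

Zero-point energy is the vibrational energy that a molecule retains in its lowest vibrational state. With this term in place, the saddle point stands at a barrier that comes to 11.5 kcal/mol in electronic energy with zero-point energy above the separated molecules at ωB97M-V/def2-TZVP//B3LYP-D3(BJ)/def2-SVP in the gas phase. Enthalpy comes next, with a barrier that comes to 10.8 kcal/mol in enthalpy above the separated molecules at ωB97M-V/def2-TZVP//B3LYP-D3(BJ)/def2-SVP in the gas phase. Going from electronic energy to enthalpy at B3LYP-D3(BJ)/def2-SVP in the gas phase moves the barrier, counted from the separated molecules, by 0.7 kcal/mol: the two values count as about the same. The harmonic free energy brings a barrier that comes to 23.6 kcal/mol in free energy (harmonic, 1 atm) above the separated molecules at ωB97M-V/def2-TZVP//B3LYP-D3(BJ)/def2-SVP in the gas phase. Going from electronic energy to free energy (harmonic, 1 atm) at B3LYP-D3(BJ)/def2-SVP in the gas phase raises the barrier, counted from the separated molecules, by 13.5 kcal/mol. Treating the low modes after Grimme leads to a barrier that comes to 23.8 kcal/mol in free energy (low modes after Grimme, 1 atm) above the separated molecules at ωB97M-V/def2-TZVP//B3LYP-D3(BJ)/def2-SVP in the gas phase. A change of standard state leads to a barrier that comes to 21.7 kcal/mol in free energy (harmonic, 1 M) above the separated molecules at ωB97M-V/def2-TZVP//B3LYP-D3(BJ)/def2-SVP in the gas phase. With the low modes after Grimme, that standard state brings a barrier that comes to 21.9 kcal/mol in free energy (low modes after Grimme, 1 M) above the separated molecules at ωB97M-V/def2-TZVP//B3LYP-D3(BJ)/def2-SVP in the gas phase.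

The path ends with a reaction energy of -58.0 kcal/mol in electronic energy between the minima at the two ends of the path at ωB97M-V/def2-TZVP//B3LYP-D3(BJ)/def2-SVP in the gas phase. Next comes a reaction energy of -50.5 kcal/mol in electronic energy between the minima at the two ends of the path at B3LYP-D3(BJ)/def2-SVP in the gas phase. Beside these stands a reaction energy of -67.2 kcal/mol in electronic energy between the separate, relaxed molecules of the two sides at ωB97M-V/def2-TZVP//B3LYP-D3(BJ)/def2-SVP in the gas phase. The blind forecast of -50.0 kcal/mol for the reaction energy in electronic energy between the separate, relaxed molecules of the two sides at ωB97M-V/def2-TZVP//B3LYP-D3(BJ)/def2-SVP in the gas phase was 17.2 kcal/mol too high.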